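The bonds to be made in `[F:2][C:3][F:7].CC[C:5]#[C:6]c1c(F)c(F)c(F)c(F)c1F>>CC[C:5]1=[C:6](c2c(F)c(F)c(F)c(F)c2F)[C@@:3]1([F:2])[F:7]` are C3-C5 and C3-C6, and no bond breaks as drawn. C5-C6 drops to a double bond in the same step. The step drawn here, read from left to right, is an addition of a singlet carbene to an alkyne (a cyclopropene forms).

What is the carbene here? It is a single carbon, C3, with two neighbours, F2 and F7. It carries no hydrogen and no carbon substituent, and it is neutral as drawn. F2-C3 and C3-F7 are drawn as single bonds on both sides of the arrow, and both fluorines stay on C3 in the product. So this carbon starts with two bonds and ends with four.

What is the alkyne? Its triple bond joins C5 and C6 inside the carbon chain: each of the two atoms carries one carbon substituent, and neither carries hydrogen. The two ends differ. C5 bears an ethyl group, attached through its methylene carbon. C6 bears a pentafluorophenyl group, attached through a ring carbon that has no fluorine of its own.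

What stands next to the reacting atoms? The aryl ring has six carbons, and the other five each carry one fluorine, so both ring carbons adjacent to the point of attachment bear fluorine. On the other end, the methylene carbon carries two hydrogens and a methyl group. Every fluorine of the alkyne sits on the aryl ring at C6, and none stands on the ethyl group at C5.

How do the neighbours of the alkyne carbons change? C5 starts with two neighbours, C6 and the methylene carbon, and ends with three, C3 being the new one. C6 starts with two, C5 and the aryl ring carbon, and also ends with three, again with C3 as the new one.

What does the product look like? The drawn product has a new ring of three atoms. C3 is the ring atom that bears F2 and F7. C5 and C6 are joined by the double bond, with the ethyl group still on C5 and the pentafluorophenyl group still on C6. Every atom of both partners ends up in the one product.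

How far a bond has come means the share that it has made of its change in Wiberg bond order between the path's two ends; energies are electronic, at B3LYP-D3(BJ)/def2-SVP, in the gas phase, counted from the complex of the two partners. The barrier comes to 5.2 kcal/mol, the reaction energy to -52.2 kcal/mol. At the saddle point C3-C5 measures 2.04 Å (bond order 0.35) and C3-C6 measures 2.50 Å (bond order 0.24).

The 83 steps of its class, computed alike, have a median of 25% for how far the two forming bonds have come at the saddle point, and eight of ten lie between 19% and 36%; here it is 28% on the mean: this step lies inside that span. Cut in two at their median reaction energy, -66.5 kcal/mol, these steps part so: the more downhill half has its saddle points at a median of 25%, the other half at 28%: in this class the bonds have come less far at the saddle points of the more downhill steps; this step is of the less downhill half. Three classes, computed alike and ordered by their median reaction energies, each with that median and, behind it, the median of how far the bonds have come at its saddle points: this step's class, 83 steps: -66.5 kcal/mol, 25%; a hetero-Diels-Alder reaction of a heterodiene with an alkene, 153 steps: -28.7 kcal/mol, 36%; a Nazarov cyclisation, 48 steps: -4.2 kcal/mol, 43%. In this step's class the bonds have come within 11 points of the class's median in eight of ten or more of the steps: so much to allow for on a next step of the class; less far the more downhill that next step is.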